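Which bonds have to be made and broken in `N[C:5](N)=[N:8]O.C[CH2:3][CH3:2]>>C[CH:3]=[CH2:2].N[CH:5](N)[NH:8]O`? You make H3-C5 and H2-N8, and you break C3-H3 and C2-H2. Sorted by what happens to the bonds, this step stands with steps that start from two molecules, from a public data set, recomputed alike, in which likewise a carbon-hydrogen bond forms, a hydrogen-nitrogen bond forms, two carbon-hydrogen bonds break, a carbon-carbon single bond becomes a double bond and a carbon-nitrogen double bond becomes a single bond. Of a structure only the changing bonds, and which of them have an atom in common, decide on membership; 9 non-hydrogen atoms is the largest member's size. Now look at what you have in front of you. On the right of the first dot stands propane, and on the left stands hydroxyguanidine. Which molecule holds the two hydrogens at the start? Propane does, and they sit on neighbouring carbons. H3 sits on C3, the central carbon, which also carries the methyl group and one further hydrogen. H2 sits on C2, a terminal carbon, which carries two further hydrogens. Where do they go? Look at the hydroxyguanidine: C5 carries two amino groups, N8 carries a hydroxyl group, and C5-N8 is the double bond between them. Each end of that double bond receives one hydrogen, and C5-N8 drops to a single bond. At the saddle point, C3, H3, C5, N8, H2 and C2 form a ring of six atoms. And what do you get out? You get propene, with C3-C2 as its new double bond, and a partner in which C5 now bears the former H3 as well as its two amino groups, while N8 bears the former H2 as well as its hydroxyl group. The geometries come from B3LYP-D3(BJ)/def2-SVP; the barriers, electronic energies in the gas phase, count from the separated molecules. 68.3 kcal/mol at B3LYP/def2-SVP, 61.9 kcal/mol at B3LYP-D3(BJ)/def2-SVP: this step's barrier moves by -6.4 kcal/mol between the two. The 54 steps of its class computed alike show -5.8 kcal/mol in the median for that change, eight of ten between -6.6 kcal/mol and -4.8 kcal/mol: this step lies inside that span. In eight of ten or more of these steps the class's median, added to the barrier at B3LYP/def2-SVP, gave the barrier at B3LYP-D3(BJ)/def2-SVP to within 1.0 kcal/mol: on a next step of the class computed alike allow for that much. Left as it stands, this step's 68.3 kcal/mol at B3LYP/def2-SVP lies 6.4 kcal/mol from its barrier at B3LYP-D3(BJ)/def2-SVP; with the median added the sum reads 62.5 kcal/mol and misses by 0.6 kcal/mol: within the allowance. This step is itself among the 54 steps counted.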